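Read off the drawing `CC[C:1](/[CH:8]=[CH:6]\[CH:5]=[CH2:2])=[C:3]=O>>CC[C:1]1=[CH:8][CH:6]=[CH:5][CH2:2][C:3]1=O`, one alkyl group sits on the carbon chain that reacts: the ethyl group on C1. Next to C1 stands C3, which carries no hydrogen and bears the oxygen through a double bond. On its other side C1 is joined to C8, which opens the diene part of the chain. C8 carries one hydrogen, and so do C6 and C5, while C2 is a methylene end with two hydrogens. The reactant `[CH2:2]=[CH:5]/[CH:6]=[CH:8]\[C:1](=[C:3]=O)CC` thus holds six carbons in an unbranched row, in the sequence C3, C1, C8, C6, C5, C2, with the ethyl group as its one branch on carbon. Three carbon-carbon double bonds stand in that row: C3-C1, C8-C6 and C5-C2. The C8-C6 double bond is drawn cis, with C1 and C5 on the same side of it.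

As drawn, from left to right, this step is a six-electron ring closure of a dienylketene to a cyclohexa-2,4-dienone.

Between the two drawings, one bond forms. C3-C2 is that new bond, and it joins the two ends of the row, so a ring closes. No bond breaks as drawn, and no hydrogen changes its carbon. The other five bonds that change are all within the row. C1-C8 rises to a double bond, and C6-C5 rises to a double bond. C3-C1 drops to a single bond, C8-C6 drops to a single bond, and C5-C2 drops to a single bond. The carbon-oxygen double bond stands in both drawings, but the carbon that holds it, C3, changes its surroundings: in the reactant it has two double bonds, and in the product it is a carbonyl carbon with single bonds to C1 and C2.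

The product `CC[C:1]1=[CH:8][CH:6]=[CH:5][CH2:2][C:3]1=O` has a six-membered ring made up of C1, C8, C6, C5, C2 and C3. The ethyl group stays on C1, which now stands in the ring next to the carbonyl carbon. On the other side of the carbonyl carbon lies C2, the ring methylene, bonded to C5. Each of C8, C6 and C5 carries its one hydrogen in both structures, and C2 carries its two.

How far a bond has come means the share that it has made of its change in Wiberg bond order between the path's two ends; energies are electronic, at B3LYP-D3(BJ)/def2-SVP, in the gas phase, counted from the minimum at the reactant end of the path.

The step has a barrier of 5.9 kcal/mol and a reaction energy of -33.9 kcal/mol.

The saddle point in numbers: C3-C2 2.26 Å (bond order 0.26).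

The 94 steps of its class, computed alike, have a median of 28% for how far the forming bond has come at the saddle point, and eight of ten lie between 25% and 29%; here it is 25%: this step lies at the lower edge of that span.

Up to a reaction energy of -28.2 kcal/mol, their median, these steps make up the more downhill half, with saddle points at a median of 27%; the other half at 28%: in this class the two halves do not part clearly; this step is of the more downhill half.

Beside two other classes computed alike, from the most downhill on, each with its median reaction energy and the median of how far the bonds have come at its saddle points: 67 steps of the kind an allylboration of an aldehyde: -36.4 kcal/mol, 38%; this step's own class, 94 steps: -28.2 kcal/mol, 28%; 128 steps of the kind a loss of dihydrogen from a five-membered ring (a 1,4-elimination across the ring): +10.1 kcal/mol, 47%.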